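Start with the drawing, and read the 2-chlorophenyl member with me: `C[C:3](=[O:5])[C-:2](C)[N+:4]#[C:8]c1ccccc1Cl>>C[c:3]1[o:5][c:8](-c2ccccc2Cl)[n:4][c:2]1C`. What do you see around the reacting atoms? C8 is the carbon end of the carbon-nitrogen triple bond, and it carries the aryl ring. N4 links C8 to C2, which bears a methyl group. C3 bears the other methyl group and the carbonyl oxygen O5. Which bond forms? C8-O5, and C3-O5 drops to a single bond, while N4-C8 drops from a triple to a double bond and C2-C3 rises to a double bond. The product you get is a ring of five atoms, with oxygen and nitrogen in it.

Now put the second reactant beside the first: `C[C:3](=[O:5])[C-:2](C)[N+:4]#[C:8]c1ccc(F)cc1`. What has changed? Only the group on C8, an atom that gains a bond. In the 2-chlorophenyl member the chlorine stands on the ring carbon next to the one bonded to C8. In the 4-fluorophenyl member the fluorine stands opposite that carbon.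

You have three questions to ask. What does this change do to the barrier? How far has C8-O5 come at the saddle point? Where does the step end?

Take the barrier. For the energies, unless something else is named, barriers are counted from the reactant at its lowest located minimum and given in electronic energy, in the gas phase, at ωB97M-V/def2-TZVP//B3LYP-D3(BJ)/def2-SVP. In the calculation, going from the 4-fluorophenyl member to the 2-chlorophenyl member lowers the barrier in electronic energy above the reactant at its lowest located minimum at ωB97M-V/def2-TZVP//B3LYP-D3(BJ)/def2-SVP in the gas phase by 3.0 kcal/mol, from 4.3 kcal/mol to 1.3 kcal/mol.

Now turn to the saddle points, and keep in mind that the bond orders are of Wiberg's kind, in the IAO basis and the charges are IAO charges, at B3LYP-D3(BJ)/def2-SVP. Where on the path does each one stand? Here, the transition state is early in both members. Next, look at the new bond, which closes on the carbon bearing the changed group, and at its two atoms. The calculation finds that the two members are about the same in the share of its change in bond order that C8-O5 has made, the charge on C8 and the charge on O5, all at the transition state.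

And where does the step end? The computed energies have it that the reaction energy in electronic energy between the reactant and the product, each at its lowest located minimum at ωB97M-V/def2-TZVP//B3LYP-D3(BJ)/def2-SVP in the gas phase for the 2-chlorophenyl member, -49.3 kcal/mol, is higher than that for the 4-fluorophenyl member, -50.7 kcal/mol.

What about the barriers at the level that supplied the geometries? There, the barrier in electronic energy above the reactant at its lowest located minimum at B3LYP-D3(BJ)/def2-SVP in the gas phase for the 4-fluorophenyl member, 3.2 kcal/mol, is higher than that for the 2-chlorophenyl member, 2.1 kcal/mol.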